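In `C/[CH:3]=[CH:7]\C.O=[C:2](O)[NH2:5]>>C[CH:3]([CH:7](C)[C:2](=O)O)[NH2:5]`, the bonds to make are C7-C2 and C3-N5, and the bond to break is C2-N5. A carbon-carbon bond forms, a carbon-nitrogen bond forms, a carbon-nitrogen bond breaks and a carbon-carbon double bond becomes a single bond: this step and the other members of its class, steps that start from two molecules, taken from a public data set and computed anew, share this pattern of bonds. The class takes in which changing bonds share an atom and leaves out all else in a structure; in size the members go up to 10 non-hydrogen atoms.

What are the two molecules? One partner, `C/[CH:3]=[CH:7]\C`, is a cis alkene of four carbons, whose double bond joins C3 and C7. Each of these two atoms carries one methyl group and one hydrogen. The other partner, `[NH2:5][C:2](=O)O`, is carbamic acid. Its C2 carries a doubly bonded oxygen and a hydroxyl group as well as N5, and N5 carries two hydrogens.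

What happens at the reacting atoms? C2 exchanges its partner N5 for C7, and N5 takes up C3 as its new partner. C7-C3 drops to a single bond. At the saddle point, C2, N5, C3 and C7 make up a ring of four atoms.

What is new in the product? `C[CH:3]([NH2:5])[CH:7](C)[C:2](=O)O` is an amino acid. C3 now bears the amino group of N5, a methyl group and a hydrogen; C7 bears the carboxylic acid group of C2, a methyl group and a hydrogen.

B3LYP-D3(BJ)/def2-SVP, gas phase, for energies, geometries and harmonic frequencies alike; in this class two molecules meet at the saddle point, and both barriers count from the separated molecules. No vibration is ever at rest; what all of them keep at absolute zero is the zero-point energy, and its change enters the barrier. This step's barrier is 54.4 kcal/mol in electronic energy and 55.6 kcal/mol with zero-point energy: a correction of +1.2 kcal/mol. Over 210 counted steps of the class: a median correction of +1.1 kcal/mol, +0.3 kcal/mol to +1.9 kcal/mol for four in five; this step's correction lies inside that range. To estimate a further step of this class, add 1.1 kcal/mol to its electronic barrier and expect to be within 0.8 kcal/mol, as for at least four in five counted steps. Here: 54.4 kcal/mol plus 1.1 kcal/mol makes 55.5 kcal/mol, against 55.6 kcal/mol computed: 0.1 kcal/mol apart, inside the margin.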